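The forecaster could see no energy, no length and no charge from the calculation. It had the name of the level, the name of the medium, the question that was asked, and the bonds that change. It also had the drawn reaction with its labelled atoms: `CC(=O)C[N:1]1CCCC1.C[CH2:2][Cl:3]>>CC(=O)C[N+:1]1([CH2:2]C)CCCC1.[Cl-:3]`

As drawn, from left to right, this step is a Menshutkin reaction (an amine with an alkyl halide).

Partner A is `CC(=O)C[N:1]1CCCC1`, which bears N1, and partner B is `C[CH2:2][Cl:3]`, which bears C2 and Cl3. Partner A holds a five-membered ring with one nitrogen in it. That nitrogen is N1, and outside the ring it carries a methylene group attached to a ketone carbonyl. In partner B, C2 carries a methyl group and Cl3. Reading the two sides of the drawing, N1-C2 forms and C2-Cl3 breaks.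

How high would the barrier be? The forecaster reasoned that the ring keeps the substituents of N1 tied back and leaves its lone pair accessible. It reasoned that the ketone should draw electron density away and weaken N1 somewhat as a nucleophile. The forecaster judged chloride a moderate leaving group. The forecaster concluded with one figure for the free-energy barrier above the complex of the two partners.

Where would the transition state lie on the path? The forecaster assumed an endergonic step from neutral partners to separated ions, and it concluded that the transition state should be late. It pictured C2-Cl3 stretched beyond its normal length and N1-C2 advanced yet still longer than a normal single bond. The forecaster concluded with one estimate for each of the two distances.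

Now to the geometry. The path runs in one stage. The starting structure has a C2-Cl3 distance of 1.85 Å at the reactant end of the path. At the saddle point the optimised structure has a C2-Cl3 distance of 2.33 Å at the transition state. The forecast of 2.35 Å for C2-Cl3 is 0.02 Å longer than the calculated value and counts as a hit.

What of the incoming nitrogen? The same saddle point has an N1-C2 distance of 2.32 Å. The forecast of 2.05 Å for N1-C2 is 0.27 Å shorter than the calculated value. The path ends with an N1-C2 distance of 1.53 Å at the product end of the path. Back at the saddle point, the three reacting atoms form an angle N1-C2-Cl3 of 160° at the transition state.

How high is the climb? Energies are given in free energy (harmonic, 1 M) at ωB97X-D/def2-TZVP//B3LYP-D3(BJ)/ma-def2-SVP (with p functions on hydrogen) in a conductor-like polarizable continuum model of acetonitrile and a barrier is counted from the complex of the two partners, unless something else is named; the geometries were optimised in that medium too. The climb comes out as a barrier of 22.3 kcal/mol at ωB97X-D/def2-TZVP//B3LYP-D3(BJ)/ma-def2-SVP (with p functions on hydrogen) in a conductor-like polarizable continuum model of acetonitrile, in free energy (harmonic, 1 M), above the complex of the two partners. The blind forecast of 24.0 kcal/mol for the barrier in free energy (harmonic, 1 M) above the complex of the two partners at ωB97X-D/def2-TZVP//B3LYP-D3(BJ)/ma-def2-SVP (with p functions on hydrogen) in a conductor-like polarizable continuum model of acetonitrile lies 1.7 kcal/mol over the calculated value and counts as a hit.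

What does the whole step release or demand? For the passage from one end of the path to the other, the calculation gives a reaction energy of -13.4 kcal/mol at ωB97X-D/def2-TZVP//B3LYP-D3(BJ)/ma-def2-SVP (with p functions on hydrogen) in a conductor-like polarizable continuum model of acetonitrile, in free energy (harmonic, 1 M), between the minima at the two ends of the path. At this level and between these minima, the forecaster's assumption of an endergonic step does not hold.

Which partner pays for the climb, and what comes back? The 1.9 kcal/mol of electronic energy to distort partner A, the 19.5 kcal/mol of electronic energy to distort partner B and the electronic interaction energy of -12.7 kcal/mol between them add up to the barrier of 8.7 kcal/mol in electronic energy above the separated molecules at B3LYP-D3(BJ)/ma-def2-SVP (with p functions on hydrogen) in a conductor-like polarizable continuum model of acetonitrile.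

How much does the medium matter to that electronic barrier? Going from the gas phase to a conductor-like polarizable continuum model of acetonitrile at B3LYP-D3(BJ)/ma-def2-SVP (with p functions on hydrogen), both on the geometries optimised in a conductor-like polarizable continuum model of acetonitrile, in electronic energy, lowers the barrier, counted from the separated molecules, by 8.6 kcal/mol.

Which pair of frontier orbitals lies closer? The gap from the HOMO of partner B to the LUMO of partner A at B3LYP-D3(BJ)/ma-def2-SVP (with p functions on hydrogen), 7.5 eV, is larger than the gap from the HOMO of partner A to the LUMO of partner B at B3LYP-D3(BJ)/ma-def2-SVP (with p functions on hydrogen), 5.7 eV.

Where does the charge go on the way to the saddle point? By bond order is meant the Wiberg bond order in the IAO basis, by charge the IAO charge, at B3LYP-D3(BJ)/ma-def2-SVP (with p functions on hydrogen). The chlorine atom starts with a charge of -0.21 e on Cl3 at the reactant end of the path and arrives at a charge of -0.63 e on Cl3 at the transition state. The nitrogen atom starts with a charge of -0.26 e on N1 at the reactant end of the path and arrives at a charge of -0.17 e on N1 at the transition state. Between the two molecules, partner A has given up 0.24 e of charge at the transition state, and partner B has taken up 0.24 e of charge at the transition state.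

The last question is how far the two bonds have come. The saddle point has N1-C2 with a bond order of 0.28 at the transition state and C2-Cl3 with a bond order of 0.48. N1-C2 has covered 30% of the way to its product bond order. C2-Cl3 has covered 49% of the way to its product bond order. The two forming and breaking bonds have made 40% of their change in bond order on average. The blind forecast that the transition state would be late does not hold: the transition state is early.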